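Notes to self on a pair of rearrangements that differ in one group. Reading the drawings: in `[H]/N=[C:1](/C)[CH2:5][N:7]=[C:8]=O` the saturated carbon C5 sits between the imine carbon C1 and the isocyanate nitrogen N7. C1 carries a methyl group and the imine nitrogen; N7 is double-bonded to C8, which carries the oxygen. The whole step is `[H]/N=[C:1](/C)[CH2:5][N:7]=[C:8]=O>>[H]/N=[C:1](/C)[N:7]1[C:8](=O)[CH2:5]1`. Between reactant and product C5-C1 breaks, C5-C8 forms and C1-N7 forms. The product `[H]/N=[C:1](/C)[N:7]1[CH2:5][C:8]1=O` has a three-membered ring of N7, C8 and C5, with C1 attached to the ring nitrogen from outside. The reacting atoms C1, C5, N7 and C8 make a ring of four atoms at the saddle point.

The one change: in `[H]/N=[C:1](/C)[CH:5](C)[N:7]=[C:8]=O` one hydrogen on C5 is replaced by a methyl group, giving `[H]/N=C(/C)N1C(=O)C1C`. The varied group stands directly on an atom that gives up one bond and takes up another.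

What would one guess from the structures alone? The forecaster pictured C5 as a migrating carbon that would bridge C1 and C8 and carry partial positive charge. The forecaster reasoned that a methyl group on such a carbon should stabilise it by donating into it, and that it would make C5 a better migrating group. It thought the close quarters of the compact transition state would cost the methyl member something, but expected that cost to be smaller than the electronic gain. The methyl member was therefore expected to have the lower barrier.

For the energies, the convention: what follows is electronic energy at B3LYP-D3/TZVP in the gas phase wherever nothing else is named, with each barrier counted from the reactant as the data set optimised it on its own. The energies are the RGD1 data set's own, at B3LYP-D3/TZVP; the set assigned each saddle point to its reaction with a trained classifier and reports no path followed from any of them at a DFT level; bond orders and charges are ours, at B3LYP-D3(BJ)/def2-SVP on the data set's geometries. On the two barriers: the blind forecast that the methyl member would have the lower barrier holds: the barrier in electronic energy at B3LYP-D3/TZVP in the gas phase (above the reactant as the data set optimised it on its own) for the hydrogen member, 95.7 kcal/mol, is higher than that for the methyl member, 90.4 kcal/mol. From one member to the other, the calculation gives that the barrier in electronic energy at B3LYP-D3/TZVP in the gas phase (above the reactant as the data set optimised it on its own) of the methyl member lies 5.3 kcal/mol below that of the hydrogen member.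

Now the two transition states, bond by bond. A word on the measure: the bond orders are of Wiberg's kind, in the IAO basis, at B3LYP-D3(BJ)/def2-SVP on the data set's geometries. The methyl group stands on C5, and both bonds of C5 that change come up for comparison. For the hydrogen member the calculation gives that at the transition state of the hydrogen member, C5-C1 is less advanced than C5-C8, and at the transition state of the hydrogen member, C5-C8 is further along than C1-N7. For the remaining pair, at the transition state of the hydrogen member, C5-C1 and C1-N7 are about equally far along. Turning to the methyl member: at the transition state of the methyl member, C5-C1 is less advanced than C5-C8, and at the transition state of the methyl member, C1-N7 is less advanced than C5-C8. Setting the two saddle points side by side, the two members are about the same in the mean share of their change in bond order that the three forming and breaking bonds have made, the share of its change in bond order that C5-C8 has made, the share of its change in bond order that C1-N7 has made, the share of its change in bond order that C5-C1 has made and the synchronicity, all at the transition state.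

On the product side, the calculation finds that the reaction energy in electronic energy at B3LYP-D3/TZVP in the gas phase (between the molecules of the two sides, each as the data set optimised it on its own) for the hydrogen member, 33.8 kcal/mol, is higher than that for the methyl member, 31.1 kcal/mol.

Back to the size of the gap between the barriers: the blind forecast of 2.0 kcal/mol for the gap by which the methyl member would lie below the other, both barriers taken in electronic energy at B3LYP-D3/TZVP in the gas phase (above the reactant as the data set optimised it on its own), came out 3.3 kcal/mol too small.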